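`[OH+]=C([C:6](F)=[CH2:7])[C:2](F)=[CH2:5]`

Read from the structures as drawn, one fluorine sits on C2 and another on C6, and both carbons are bonded directly to one central carbon, the carbon of a protonated carbonyl group: `[OH+]=C([C:6](F)=[CH2:7])[C:2](F)=[CH2:5]>>OC1=[C:2](F)[CH2:5][CH2:7][C+:6]1F`.

The step drawn here, read from left to right, is a Nazarov cyclisation.

The reactant is an open chain with one formal positive charge, drawn on the oxygen, which also carries the single hydrogen of that group. The central carbon has three neighbours: this oxygen, C2 and C6. Two alkene arms leave it. In one arm, C2 is doubly bonded to the methylene carbon C5; in the other, C6 is doubly bonded to the methylene carbon C7. The two arms carry the same atoms, fluorine on the inner carbon and two hydrogens on the outer one, and only the labels tell them apart. Neither methylene end bears a substituent. C5 and C7 are unconnected in the reactant, with three atoms between them: C2, the central carbon and C6.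

One bond forms, C7-C5, and it joins the two methylene ends. C7-C6 drops to a single bond, and C2-C5 drops to a single bond. No bond breaks.

The product holds a new five-membered ring made of C2, C5, C7, C6 and the former carbonyl carbon, which now bears a hydroxyl group and a double bond to C2. C5 and C7 are methylene groups of the ring, C2 is an alkene carbon with its fluorine, and C6 bears its fluorine and the formal positive charge that stood on oxygen in the reactant.

Counted from the reactant at its lowest located minimum; in this class one molecule passes through the saddle point; all at B3LYP-D3(BJ)/def2-SVP in the gas phase, the geometries and harmonic frequencies too. Vibrations keep half a quantum each even at absolute zero: the zero-point energy; its change on the way to the saddle point goes into the barrier. A correction of -0.3 kcal/mol leads from 21.6 kcal/mol in electronic energy to 21.3 kcal/mol with zero-point energy. 133 reactions counted for the class: a median correction of -0.8 kcal/mol, four in five between -1.0 kcal/mol and -0.5 kcal/mol. For a further reaction of the class: its electronic barrier less 0.8 kcal/mol, margin 0.3 kcal/mol: enough in at least four of five counted reactions. Here: 20.8 kcal/mol with the median correction, 21.3 kcal/mol by the calculation: 0.5 kcal/mol apart, outside the margin.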